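`COc1cccc([C:8]2=[CH:5][C@@H:1]3O[C@H:4]2[CH:3]=[CH:2]3)c1>>COc1cccc([C:8]#[CH:5])c1.o1[cH:1][cH:2][cH:3][cH:4]1`

`Fc1cc(F)cc([C:8]2=[CH:5][C@@H:1]3O[C@H:4]2[CH:3]=[CH:2]3)c1>>Fc1cc(F)cc([C:8]#[CH:5])c1.o1[cH:1][cH:2][cH:3][cH:4]1`

One class holds both reactions shown: taken from left to right as drawn, either one is a retro-Diels-Alder loss of an alkyne from a 7-oxanorbornadiene to a furan.

In the 3-methoxyphenyl member and the 3,5-difluorophenyl member alike, the left-hand side is one bicyclic molecule: a six-membered carbon ring with an oxygen bridge across it and an aryl group on one of its alkene carbons. The right-hand side of each is two molecules, furan and an aryl alkyne. On the left-hand side, C1 and C4 are the bridgehead carbons, each bonded to the oxygen. C2 and C3 are joined by a double bond, and so are C5 and C8. The single bonds C1-C5 and C4-C8 break. C1-C2 rises to a double bond, C3-C4 rises to a double bond, and C2-C3 drops to a single bond. C1, C2, C3, C4 and the oxygen make up the furan. C8-C5, a double bond on the left-hand side, is a triple bond on the right-hand side. The one group that is changed is the aryl group on C8: 3-methoxyphenyl in the one member, 3,5-difluorophenyl in the other. On the left-hand side, C8 is an atom of the breaking bond C4-C8. On the right-hand side, C8 is an end of the triple bond. The methoxy group or the two fluorine atoms stand further off, on ring carbons separated by one ring carbon from the carbon bonded to C8.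

Neither kind of energy has structures of its own: structures and harmonic frequencies are those of B3LYP-D3(BJ)/def2-SVP; which member has the lower, that is the more negative, reaction energy is said only for differences above 1.0 kcal/mol; a reaction energy is, for both members, the difference between the separate, relaxed molecules of the two sides, left-hand side subtracted from right-hand side; only the kind of energy changes; level and medium stay B3LYP-D3(BJ)/def2-SVP and the gas phase; in the free energies the temperature is 298.15 K and each molecule is an ideal gas at 1 atm; where one molecule becomes two, vibration is traded for the free motion of a further molecule, and the entropy so gained puts the reaction energy in free energy below the electronic one.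

In electronic energy the 3-methoxyphenyl member shows a reaction energy of 12.2 kcal/mol, the 3,5-difluorophenyl member one of 13.0 kcal/mol: too close to call, the difference being 0.8 kcal/mol.

The 3-methoxyphenyl member's reaction energy in free energy amounts to -4.1 kcal/mol, the 3,5-difluorophenyl member's to -2.9 kcal/mol; the two differ by 1.2 kcal/mol, with the 3-methoxyphenyl member the lower.

The 3,5-difluorophenyl member's reaction energy less the 3-methoxyphenyl member's equals the energy of an exchange on paper, in which the 3,5-difluorophenyl member's reaction runs forwards and the 3-methoxyphenyl member's backwards.

The 3-methoxyphenyl member's reaction energy shifts by -16.3 kcal/mol between electronic energy and free energy; the 3,5-difluorophenyl member's shifts by -15.9 kcal/mol; the difference reads +0.8 kcal/mol in electronic energy and +1.2 kcal/mol in free energy and so changes by 0.4 kcal/mol.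

For this class the count runs over 202 pairs, which draw on 157 reactions: one reaction energy shifts by 15.3 kcal/mol and a pair's difference by 0.3 kcal/mol (median sizes); in eight pairs out of ten the difference changes by 1.3 kcal/mol at most; 108 pairs can be ranked in electronic energy, and in free energy the ranking is unchanged in 94, reversed in none and lost, as too close, in 14; this pair was itself counted.

On a further pair from this class, take the difference in free energy to be its value in electronic energy: within 1.3 kcal/mol of that value eight times out of ten; of the 108 ranked pairs the ranking survives in 94; single reaction energies are shifted at least twice as much, 15.3 kcal/mol against 0.3 kcal/mol in the median; the 1.3 kcal/mol reflects how the differences scatter, not how accurate the harmonic treatment is.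

In this pair the difference changes by 0.4 kcal/mol, within the rule's 1.3 kcal/mol; in electronic energy no lower member can be named, while in free energy the 3-methoxyphenyl member lies lower.

How often such an estimate holds was counted on some computed cases of the class; for further cases it may hold less often.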